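`[Cl:4][c:3]1cc(Cl)c[cH:8][c:6]1-[n:9]1[n:1]c(c([c:5]1-[c:2]1ccc(cc1)Cl)C1CC1)-c1nnc(o1)C(C)(C)C`

Start with the groups that flank N9-C6, the bond joining a pyrazole ring to a dichlorophenyl ring: `[Cl:4][c:3]1cc(Cl)c[cH:8][c:6]1-[n:9]1[n:1]c(c([c:5]1-[c:2]1ccc(cc1)Cl)C1CC1)-c1nnc(o1)C(C)(C)C` Next to the axis, C3 bears a chlorine, C8 bears a hydrogen, C5 bears an aryl ring and N1 is bare. The aryl ring on C5 is a chlorophenyl group, and a cyclopropyl group sits on the ring carbon beyond C5. What happens here is a rotation around the bond linking two aromatic rings, through the plane. Which atoms meet on the way? Going through the plane brings C5 past C8 and N1 past C3. Both energies and geometries come from OrbMol v2, which is a neural network potential.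

The forecaster reasoned from the drawing alone. The forecaster pictured the rings well twisted at the start, with the ortho chlorine staying clear of the aryl on C5 and sterics outweighing the pull of conjugation across N9-C6. The flat form in question seemed the easier of the possible ones, with the chlorine passing the bare N1 rather than the aryl. That passage still seemed to carry a price, as the chlorine lone pairs met the nitrogen lone pair at short range. On the other side, H8 was driven toward the ipso carbon of the aryl on C5, and although that ring could stand on edge and offer its face, the cyclopropyl buttress kept it from splaying away. Angle opening at N9 and C6 was thought to relieve part of the strain, and regained conjugation to return a little energy. The forecaster settled on a moderate barrier, well below what a chlorine passing the aryl would cost.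

How does the ring turn in the calculation? The twist about N9-C6 runs from about 65° through 4° at the saddle point to about 70°. The guess of 65° for the twist at the start met the computed value. At the transition state the dihedral angle C5-N9-C6-C3 comes to 174°. Which contacts tighten along the way? Where C5 passes C8, C2···H8 closes to 2.21 Å in the transition structure. At the saddle point, where N1 meets C3, N1···Cl4 is down to 2.81 Å. What happens to the frame around the moving bond? The angle C5-N9-C6 passes from 128° in the first minimum to 131° at the saddle point and to 127° in the second minimum. N9-C6 reads 1.43 Å in the transition state, against 1.42 Å in the first minimum and 1.42 Å in the second minimum. The potential was built to copy ωB97M-V in def2-TZVPD. What does the passage cost? Numbers mean gas-phase electronic energy, measured from the first minimum. The passage demands a climb of 12.7 kcal/mol to the saddle point. One starting conformer stands behind the barrier. The end lies at 0.4 kcal/mol against the start, which counts as level. For the barrier the forecast was 7.5 kcal/mol, 5.2 kcal/mol too low. The passage with C5 facing C3 was not computed.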